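`CC(C)[C:8]#[CH:3].Cl[B:1](Cl)[Cl:6]>>CC(C)/[C:8](=[CH:3]/[B:1](Cl)Cl)[Cl:6]`

`C[C:8]#[CH:3].Cl[B:1](Cl)[Cl:6]>>C/[C:8](=[CH:3]/[B:1](Cl)Cl)[Cl:6]`

Read from left to right, both reactions drawn here are of one class: each is a haloboration of an alkyne, boron and the halogen adding to one side over four centres.

One group separates the two drawings: C8 carries an isopropyl group in the isopropyl member and a methyl group in the methyl member. In both members the alkyne is terminal, with a triple bond between C3 and C8 and a hydrogen on C3. The partner in both is boron trichloride, in which B1 carries three chlorines, one of them Cl6. In the same step, C3-B1 forms, C8-Cl6 forms, B1-Cl6 breaks and C3-C8 drops to a double bond. The changed group therefore sits directly on a reacting atom, one that gains a bond to chlorine. Each product is an alkene: C3 carries the dichloroboryl group and its hydrogen, while C8 carries Cl6 and the isopropyl or methyl group.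

A gap is called only where it is larger than 1.0 kcal/mol; the barriers are given at B3LYP-D3(BJ)/def2-SVP, in the gas phase, all of them; both kinds of energy are computed on one set of geometries, optimised at B3LYP-D3(BJ)/def2-SVP, with the harmonic frequencies from there; the two barriers have the same kind of zero: the separated molecules; the free energies are for 298.15 K, each molecule taken as an ideal gas at 1 atm; from two separated molecules a barrier in free energy also counts the free motion that is lost when the two move as one at the saddle point, which the electronic energy leaves out.

The isopropyl member's barrier stands at 6.9 kcal/mol and the methyl member's at 9.3 kcal/mol in electronic energy; the gap is 2.4 kcal/mol, and the lower barrier is the isopropyl member's.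

The isopropyl member comes to a barrier of 19.1 kcal/mol in free energy, the methyl member to one of 20.5 kcal/mol; between the two lies a gap of 1.4 kcal/mol, the isopropyl member being the lower.

With the change of the kind of energy the isopropyl member's barrier moves by +12.2 kcal/mol and the methyl member's by +11.2 kcal/mol; with its sign, as the methyl member's barrier less the isopropyl member's, the gap reads +2.4 kcal/mol and then +1.4 kcal/mol: a move of 1.0 kcal/mol.

Over 35 counted pairs, made of 39 reactions of this class, by size, the median move is 12.2 kcal/mol for a barrier and 0.5 kcal/mol for a gap, and eight gaps of ten move by 1.0 kcal/mol or less; among the 30 pairs with a called gap in electronic energy the order is the same in free energy for 29, the other way round for none and too close to call for 1; the count takes in this pair too.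

Turning to a further pair of the class, what the gap is in electronic energy serves as the estimate in free energy, and eight of ten stay within 1.0 kcal/mol of that; against a gap's 0.5 kcal/mol, a barrier's own median move is 12.2 kcal/mol: twice as much or more; how true the harmonic treatment is lies outside these numbers.

For this pair the gap's move is 1.0 kcal/mol: within the 1.0 kcal/mol that covers eight cases of ten; the isopropyl member has the lower barrier in electronic energy and in free energy alike: the order holds.

How often such an estimate holds was counted on some computed cases of the class; for further cases it may hold less often.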